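`O=[C:9]1[CH2:6][C@:1](c2ccccc2)(c2ccccc2F)[O:5]1>>O=[C:9]=[O:5].Fc1ccccc1[C:1](c1ccccc1)=[CH2:6]`

`N#CC[C@:1]1(c2ccccc2)[CH2:6][C:9](=O)[O:5]1>>N#CC[C:1](c1ccccc1)=[CH2:6].O=[C:9]=[O:5]`

The two reactions shown share their class: either one, taken from left to right as drawn, is a loss of carbon dioxide from a beta-lactone ([2+2] cycloreversion to an alkene).

The single change between the two structures is the group on C1: the 2-fluorophenyl member carries a 2-fluorophenyl group there, the cyanomethyl member a cyanomethyl group. The left-hand side of each reaction is one molecule, built on a four-membered ring of three carbons and one oxygen. Round that ring, C1 is bonded to O5, O5 to the carbonyl carbon C9, C9 to the methylene carbon C6, and C6 to C1. The right-hand side of each reaction is two molecules: carbon dioxide, made up of C9, O5 and the carbonyl oxygen, and an alkene that holds C1 and C6. For both members, C6-C9 breaks and C1-O5 breaks. The right-hand side has two double bonds that the left-hand side lacks: C6-C1 rises to a double bond in the alkene, and O5-C9 rises to a double bond in carbon dioxide. The changed group stands directly on C1, one of the atoms whose bonds change, on both sides: on a ring carbon on the left-hand side, on the substituted end of the alkene on the right-hand side. In the 2-fluorophenyl member, the atom bonded to C1 is a carbon of the benzene ring, and the fluorine is on the ring carbon next to that one. In the cyanomethyl member, the atom bonded to C1 is a methylene carbon, and the cyano group is on that methylene.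

Reactants and products keep the structures optimised at B3LYP-D3(BJ)/def2-SVP, at whichever level their energy is computed; gas phase and electronic energy are common to the four reaction energies; lower means more negative or less positive, and a lower member is named only where the two differ by more than 1.0 kcal/mol; a reaction energy is, for both members, the difference between the separate, relaxed molecules of the two sides, left-hand side subtracted from right-hand side.

The 2-fluorophenyl member has a reaction energy of -11.6 kcal/mol at M06-2X/def2-TZVP, the cyanomethyl member one of -10.1 kcal/mol; the 2-fluorophenyl member's reaction energy is the lower of the two, by 1.5 kcal/mol.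

Taken at ωB97M-V/def2-TZVP, the reaction energy is -9.2 kcal/mol in the 2-fluorophenyl member's case and -7.8 kcal/mol in the cyanomethyl member's: a difference of 1.4 kcal/mol, and the 2-fluorophenyl member lies lower.

On paper, the cyanomethyl member's reaction forwards and the 2-fluorophenyl member's backwards add up to an exchange, whose energy is the cyanomethyl member's reaction energy less the 2-fluorophenyl member's.

The shifts from M06-2X/def2-TZVP to ωB97M-V/def2-TZVP are +2.4 kcal/mol (the 2-fluorophenyl member) and +2.3 kcal/mol (the cyanomethyl member); that takes the difference from +1.5 kcal/mol to +1.4 kcal/mol: a change of 0.1 kcal/mol.

For this class the count runs over 196 pairs, which draw on 106 reactions: one reaction energy shifts by 1.7 kcal/mol and a pair's difference by 0.3 kcal/mol (median sizes); in eight pairs out of ten the difference changes by 0.5 kcal/mol at most; for the 140 pairs that can be ranked at M06-2X/def2-TZVP, the ranking at ωB97M-V/def2-TZVP is the same in 137, reversed in none and too close to call in 3; that count includes this pair.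

For a pair of the class that was not counted, estimate the difference at ωB97M-V/def2-TZVP by the one at M06-2X/def2-TZVP; eight times out of ten the two lie within 0.5 kcal/mol; the lower member stays the lower in 137 of 140 pairs that can be ranked; for a single reaction energy the median shift is 1.7 kcal/mol, two times the difference's 0.3 kcal/mol or more; the 0.5 kcal/mol reflects how the differences scatter, not how accurate either level is.

This pair's own difference changes by 0.1 kcal/mol between the two settings, within the rule's 0.5 kcal/mol; the ranking is the same both times: the 2-fluorophenyl member lies lower at M06-2X/def2-TZVP and at ωB97M-V/def2-TZVP.

How often such an estimate holds was counted on some computed cases of the class; for further cases it may hold less often.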